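What does this step do to the ring, and where does each reacting atom end up?

Start with what the drawing puts on the reacting atoms in `O=[C:3]1NC[CH2:8][O:1]1>>O=[CH:3]NC[CH:8]=[O:1]`: C3 is a carbonyl carbon, bonded to its doubly bonded oxygen, to a ring nitrogen bearing one hydrogen, and to O1; C8 is a ring carbon bonded to H8, another hydrogen, O1 and a methylene group joined to that nitrogen.

What changes in this step is this: a carbon-hydrogen bond forms, a carbon-hydrogen bond breaks, a carbon-oxygen bond breaks and a carbon-oxygen single bond becomes a double bond; the class of this step holds steps that start from one molecule, taken from two public data sets and computed anew, that share one pattern of such changes with it.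

For the class it counts which bonds change and which of them share an atom, nothing else in the molecule; no member has more than 9 non-hydrogen atoms.

The reactant is a cyclic carbamate with five ring atoms, and O1 is the ring atom bonded to both reacting carbons. H8 stands on C8, and C3 carries no hydrogen. C8-H8 breaks and C3-H8 forms. C3-O1 breaks and the five-membered ring opens. C8-O1 rises to a double bond. At the saddle point, C3, H8, C8 and O1 form a ring of four atoms. In the product, `[O:1]=[CH:8]CN[CH:3]=O`, an open chain, C3 bears the former H8 in a formamide group and C8 bears O1 as the aldehyde oxygen.

The two barriers are taken from the minimum at the reactant end of the path; one level serves throughout, B3LYP-D3(BJ)/def2-SVP in the gas phase, for geometries and harmonic frequencies too; in this class one molecule passes through the saddle point.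

The zero-point energy is the vibrational energy left at absolute zero; the saddle point's share less the starting point's is added to the electronic barrier.

In electronic energy the barrier is 90.1 kcal/mol, with zero-point energy 85.0 kcal/mol: this step's correction comes to -5.1 kcal/mol.

-4.3 kcal/mol is the median correction over 63 of the class's steps, and -5.5 kcal/mol to -3.4 kcal/mol holds four in five of them; the step told here lies inside that range.

For a further step of the class: its electronic barrier less 4.3 kcal/mol, margin 1.2 kcal/mol: enough in at least four of five counted steps.

On this step the rule predicts 85.8 kcal/mol, the calculation finds 85.0 kcal/mol, 0.8 kcal/mol away, inside the margin.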